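In `C/[N:8]=[CH:2]/[C:6](C(F)(F)F)=[CH:7]\[O:3][SiH:9](C)C>>C[N:8](/[CH:2]=[C:6](/C(F)(F)F)[CH:7]=[O:3])[SiH:9](C)C`, the bond to be made is N8-Si9 and the bond to be broken is O3-Si9. As drawn, from left to right, this step is a 1,5-shift of a silyl group from oxygen to nitrogen. The reactant is a silyl enol ether and an imine in one molecule, built on a chain of five atoms: O3, C7, C6, C2 and N8. O3 links C7 to Si9, and C7 carries one hydrogen and a double bond to C6. N8 bears a methyl group and a double bond to C2, which carries one hydrogen. C6 stands between C2 and C7 and bears a trifluoromethyl group. Si9 bears one hydrogen and two methyl groups. The product is an enamine and an aldehyde in one molecule. Its N8 has three single bonds, to the methyl group, to C2 and to Si9, and O3 is the carbonyl oxygen on C7. N8-C2 drops to a single bond and C2-C6 rises to a double bond. C6-C7 drops to a single bond and C7-O3 rises to a double bond. Reaction energies are differences between the reactant and the product, each at its lowest located minimum; both levels are run on one set of geometries, from B3LYP-D3(BJ)/def2-SVP; the energies are electronic, in the gas phase. This step's reaction energy is 1.2 kcal/mol at M06-2X/def2-TZVP and -0.1 kcal/mol at ωB97M-V/def2-TZVP; the shift is -1.3 kcal/mol; so the reaction energy changes sign with the level. Among the 66 steps counted for this class, the same change of level shifts the reaction energy by -1.4 kcal/mol in the median, by -2.1 kcal/mol to -0.7 kcal/mol in eight of ten; this step, one of those counted, lies inside that span. Given a further step of the class, take 1.4 kcal/mol off the value at M06-2X/def2-TZVP, and the result estimates that step's reaction energy at ωB97M-V/def2-TZVP, give or take 0.7 kcal/mol, that span's farthest reach from its median; what the margin covers is the shift's spread among the counted steps, not the error of either level. This step by the rule: 1.2 kcal/mol less 1.4 kcal/mol comes to -0.2 kcal/mol; the value computed at ωB97M-V/def2-TZVP is -0.1 kcal/mol, 0.1 kcal/mol away, inside the margin.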